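Faced with `c1cc(ccc1F)-c1nn(c2c1C[N:6](C(C)C)CC2)Cc1ccccc1.C([CH2:2][Br:3])=C>>C=C[CH2:2][N@@+:6]1(C(C)C)CCc2c(c(-c3ccc(F)cc3)nn2Cc2ccccc2)C1.[Br-:3]`, the forecaster thought that the neutral ring nitrogen N6 would attack C2 from the back and displace bromide in one concerted act. In kind, the step is an SN2 attack on an alkyl halide by a tertiary amine. The substrate has a six-membered ring fused to a five-membered ring. An isopropyl group stands on N6. In the allyl bromide, C2 carries Br3 and is joined to a vinyl group.

What has to be known about this step? Two things: how high the barrier stands, and how long N6-C2 and C2-Br3 are at the saddle point.

The forecaster reasoned that the developing ion pair would have only its own electrostatics for support. It expected this to make the step hard and to push the transition state late. The vinyl group should help through its overlap with C2. The primary carbon and the good leaving group should help as well. The isopropyl group should resist the attack, and it should keep N6-C2 somewhat longer than in a simple amine. The forecaster argued that the large framework would stabilise the charge separation, and it reasoned that this attraction would lower the barrier. The forecaster judged that these effects together would give a positive barrier. The forecaster concluded that C2-Br3 would be strongly stretched at the saddle point and that N6-C2 would be fairly short.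

What kind of numbers can weigh all this? The origin of the geometries and energies is a neural network potential, OrbMol v2. Gas-phase electronic energy is meant, counted from the separate molecules, except where stated.

How high is the climb? The calculation yields a barrier of 20.3 kcal/mol. The blind guess of 14.0 kcal/mol for the barrier turned out 6.3 kcal/mol too low. The path began from a single starting conformer.

How is the attack arranged at the saddle point? The optimised structure has N6-C2-Br3 at 155° at the transition state.

And what of the bonding there? A measure is needed before that question can be answered. GFN2-xTB gave charges and Wiberg bond orders. The computed values are an N6-C2 bond order of 0.35 in the transition structure and a C2-Br3 bond order of 0.43.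

That leaves the lengths, and the breaking bond needs two numbers. The computed geometries have C2-Br3 measuring 1.97 Å at the reactant end and C2-Br3 at 2.60 Å at the transition state. The forecast of 2.50 Å for C2-Br3 ended up 0.10 Å too short.

What about the forming bond? In the calculation it stands at N6-C2 at 2.01 Å at the transition state, beside N6-C2 measuring 1.52 Å at the path's end. The blind guess of 2.08 Å for N6-C2 at the saddle was 0.07 Å too long. The potential mimics ωB97M-V in def2-TZVPD.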